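`FC(F)[CH2:8][OH:1].FC(F)(F)c1cccc([CH:6]=[O:4])c1`

A difluoromethyl group sits next to C8, the carbon of the alcohol `FC(F)[CH2:8][OH:1]`, and C8 also bears the hydroxyl group made up of O1 and H1, the hydrogen H8 and one further hydrogen. The second partner, the aldehyde `FC(F)(F)c1cccc([CH:6]=[O:4])c1`, has its carbonyl carbon C6 on a benzene ring, and a trifluoromethyl group stands on that ring in the meta position to C6. The carbon-fluorine bonds and the ring stay as drawn. The reaction as drawn is `FC(F)[CH2:8][OH:1].FC(F)(F)c1cccc([CH:6]=[O:4])c1>>FC(F)[CH:8]=[O:1].FC(F)(F)c1cccc([CH2:6][OH:4])c1`. As drawn, from left to right, this step is an uncatalysed transfer of two hydrogens from an alcohol to a carbonyl group. H8 passes from C8 to C6 and H1 passes from O1 to O4, so H8-C6 and H1-O4 form and H8-C8 and O1-H1 break. C8-O1 rises to a double bond and C6-O4 drops to a single bond. The products are the aldehyde `O=CC(F)F` and the alcohol `OCc1cccc(C(F)(F)F)c1`.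

The forecaster reasoned that the departure of H8 from C8 and the loss of H1 from O1 were electronically coupled, so the path should run in a single stage through one transition state. It expected the difluoromethyl group to make the new aldehyde less stable. It expected the benzylic alcohol to give up the conjugation between carbonyl and ring. The forecaster concluded that the step would be endothermic, which would place the transition state late. The forecaster reasoned that H1 would move easily between the two oxygens, and that the hydride departure from the carbon bearing the difluoromethyl group would trail it. H1-O4 should therefore change before H8-C8. The forecaster expected a high barrier because nothing activated the carbonyl and a hydride had to leave an electron-poor carbon.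

The level is B3LYP-D3(BJ)/def2-SVP in the gas phase, the energies are given in electronic energy and a barrier is counted from the complex of the two partners, unless something else is named. Charges are IAO charges and bond orders are Wiberg bond orders in the IAO basis. Along the path, attention goes to H8 and H1 and to the four bonds they share: once 25% of the stretch of the path in which the bonds change lies behind, the electronic energy at B3LYP-D3(BJ)/def2-SVP in the gas phase has come to 21.3 kcal/mol above the complex of the two partners; H8-C6 measures 1.67 Å (bond order 0.12), H1-O4 measures 1.45 Å (0.18), H8-C8 measures 1.12 Å (0.81), O1-H1 measures 0.99 Å (0.69). Where does the transition state lie? The transition state is reached at 46% of the stretch of the path in which the bonds change. On the side of H8, H8-C8 and H8-C6 are about equally far along at the transition state. On the side of H1, H1-O4 and O1-H1 are about equally far along at the transition state. The blind forecast that the transition state would be late does not hold: early or late is judged here by the bond orders: on average the four forming and breaking bonds have come 54% of their way at the transition state (early under 40%, late over 60%), which makes it central; the place on the way, in per cent of the stretch, is a second measure. How high does the path climb there? The calculation gives a barrier of 39.6 kcal/mol at ωB97M-V/def2-TZVP//B3LYP-D3(BJ)/def2-SVP in the gas phase, in electronic energy, above the complex of the two partners. The path's own barrier stands at a barrier of 35.7 kcal/mol at B3LYP-D3(BJ)/def2-SVP in the gas phase, in electronic energy, above the complex of the two partners. The blind forecast of 36.0 kcal/mol for the barrier in electronic energy above the complex of the two partners at B3LYP-D3(BJ)/def2-SVP in the gas phase proved 0.3 kcal/mol too high, which counts as a hit. For the profile as a whole, the blind forecast that the path would run in one stage holds: the path has a single stage. Do the bonds change together or one after the other? Along the path H1-O4 and H8-C6 change together. As for the pair H1-O4 and H8-C8, the blind forecast that H1-O4 would change before H8-C8 along the path stays open: the calculation does not settle it. Past the transition state, attention returns to H8 and H1: once 74% of the stretch of the path in which the bonds change lies behind, the electronic energy at B3LYP-D3(BJ)/def2-SVP in the gas phase has come to 25.1 kcal/mol above the complex of the two partners; H8-C6 measures 1.13 Å (bond order 0.82), H1-O4 measures 0.98 Å (0.74), H8-C8 measures 1.76 Å (0.10), O1-H1 measures 1.56 Å (0.13). From the point at 74% of that stretch the energy has 14.3 kcal/mol yet to fall to the minimum at the product end of the path. The step carries a reaction energy of 10.8 kcal/mol at B3LYP-D3(BJ)/def2-SVP in the gas phase, in electronic energy, between the minima at the two ends of the path.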